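Drawn out, the carbamoyl member reads `NC(=O)/[C:7](=[CH:3]/[CH:8]=[CH2:1])[CH:6]=[CH2:9]>>NC(=O)[C:7]1=[CH:6][CH2:9][CH2:1][CH:8]=[CH:3]1`. Its carbamoyl group sits on C7, and C1 and C9, the two atoms that must join, are methylene ends. C7 is bonded to neither of them: C6 stands between C7 and C9, and C3 and C8 stand between C7 and C1. The 4-acetylphenyl member, `[CH2:1]=[CH:8]/[CH:3]=[C:7](\[CH:6]=[CH2:9])c1ccc(C(C)=O)cc1`, carries its group on the same C7, and nothing else in the chain differs.

Which bonds change? C1-C9 forms. C1-C8 drops to a single bond, C3-C7 drops to a single bond and C6-C9 drops to a single bond. C8-C3 rises to a double bond and C7-C6 rises to a double bond. The product holds a six-membered ring.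

What should the change at C7 do to the closure? The forecaster reasoned that any difference would come from electronic communication through C7. It thought a carbonyl attached directly to C7 would be the stronger acceptor, and that this would ease closure. It expected the benzene ring of the 4-acetylphenyl group to dilute the withdrawal. It also expected that aryl ring to stabilize mostly the reactant. The forecaster concluded that the carbamoyl member would have the lower barrier, and that so remote a group would keep the two members close.

Unless the sentence names something else, read every energy as electronic energy at ωB97M-V/def2-TZVP on geometries from B3LYP-D3(BJ)/def2-SVP in the gas phase and every barrier as measured from the reactant at its lowest located minimum. The blind forecast that the carbamoyl member would have the lower barrier holds: the barrier in electronic energy above the reactant at its lowest located minimum at ωB97M-V/def2-TZVP//B3LYP-D3(BJ)/def2-SVP in the gas phase for the carbamoyl member, 28.0 kcal/mol, is lower than that for the 4-acetylphenyl member, 29.2 kcal/mol. As for the size of the gap, the blind forecast of 1.5 kcal/mol for the gap by which the carbamoyl member would lie below the other, both barriers taken in electronic energy above the reactant at its lowest located minimum at ωB97M-V/def2-TZVP//B3LYP-D3(BJ)/def2-SVP in the gas phase, came out 0.3 kcal/mol too large, which counts as a hit. Member against member, the barrier in electronic energy above the reactant at its lowest located minimum at ωB97M-V/def2-TZVP//B3LYP-D3(BJ)/def2-SVP in the gas phase of the carbamoyl member lies 1.2 kcal/mol below that of the 4-acetylphenyl member.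

What do the two saddle points look like? Bond orders are Wiberg bond orders in the IAO basis, at B3LYP-D3(BJ)/def2-SVP. The transition state is central in both members.

The new bond is the next thing to inspect. C1-C9 at the transition state of the 4-acetylphenyl member, 2.26 Å, and that bond at the transition state of the carbamoyl member, 2.27 Å, are about the same.

Where does the step end? The reaction energy in electronic energy between the reactant and the product, each at its lowest located minimum at ωB97M-V/def2-TZVP//B3LYP-D3(BJ)/def2-SVP in the gas phase for the 4-acetylphenyl member, -21.0 kcal/mol, and that for the carbamoyl member, -22.0 kcal/mol, are about the same.

How far does the picture of the barriers hang on the method? The barrier in electronic energy above the reactant at its lowest located minimum at B3LYP-D3(BJ)/def2-SVP in the gas phase for the 4-acetylphenyl member, 26.6 kcal/mol, and that for the carbamoyl member, 25.8 kcal/mol, are about the same.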